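The forecaster pictured a chain that must curl up. I start there too, with what is drawn. The reactant is `[N:5]#[C:3][CH2:6][CH2:7][C:8]#[CH:1]`. It carries a nitrile at one end and a terminal alkyne at the other, with two methylene carbons between them. The product is `[N:5](=[C:3]=[CH2:6])[CH:1]=[C:8]=[CH2:7]`. I read off the changes. C1-N5 forms. C7-C6 breaks. The reacting atoms N5, C3, C6, C7, C8 and C1 make a ring of six atoms at the transition state. That much is plain from the structures.

Now the forecaster's reasoning. It reasoned that both triple-bonded ends are linear and stiff. Bending C1 and N5 toward one another should cost energy before any bonding pays back. The forecaster thought the nitrile end would make things harder still, since nitrogen should be reluctant to start a new bond. It expected no help from the methylene carbons, which should carry nothing that weakens the bond between them. The forecaster concluded that the barrier would lie somewhat above that of an all-carbon analogue. It also expected the product to lie above the reactant, and it argued that this should push the saddle point toward a symmetric arrangement. On the distances, the forecaster reasoned that nitrogen is small. The new bond should therefore be the tighter of the two contacts, so that it could pay for the sigma bond being given up. The changes in bond order should stand about midway on both sides.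

I move on to the calculation. I take the geometry of the saddle point, bond by bond. The forming contact comes out as a C1-N5 distance of 1.73 Å at the transition state. The forecast of 2.05 Å for C1-N5 came out 0.32 Å too long. For reference, the finished bond shows a C1-N5 distance of 1.41 Å at the product end of the path. Then the bond between the methylene carbons. It starts as a C7-C6 distance of 1.55 Å at the reactant end of the path, and the optimised saddle point has a C7-C6 distance of 2.09 Å at the transition state. For this length, the forecast of 2.10 Å for C7-C6 came out 0.01 Å too long, which counts as a hit.

Next I ask about the motion across the top. The saddle point has a single imaginary frequency of 457i cm-1. Within that mode, of the stretching of the two forming and breaking bonds in the imaginary mode, C1-N5 makes up 50%. As for the course of the path, the path runs in one stage, and along the path C1-N5 and C7-C6 change together.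

How high is the climb? A convention is needed before any energy: energies are given in electronic energy at ωB97M-V/def2-TZVP//B3LYP-D3(BJ)/def2-SVP in the gas phase, unless something else is named, and a barrier is counted from the minimum at the reactant end of the path. The calculation gives a barrier in electronic energy above the minimum at the reactant end of the path at ωB97M-V/def2-TZVP//B3LYP-D3(BJ)/def2-SVP in the gas phase that comes to 55.5 kcal/mol. Here the blind forecast of 39.0 kcal/mol for the barrier in electronic energy above the minimum at the reactant end of the path at ωB97M-V/def2-TZVP//B3LYP-D3(BJ)/def2-SVP in the gas phase came out 16.5 kcal/mol too low. Across the whole step I find a reaction energy of 27.6 kcal/mol in electronic energy between the minima at the two ends of the path at ωB97M-V/def2-TZVP//B3LYP-D3(BJ)/def2-SVP in the gas phase.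

One question is left: how far have the bonds come at the top? A word on definitions: the charges are IAO charges and the bond orders are of Wiberg's kind, in the IAO basis, at B3LYP-D3(BJ)/def2-SVP. The computed saddle point shows C1-N5 with a bond order of 0.60 at the transition state and C7-C6 with a bond order of 0.47. In terms of progress, C1-N5 stands at 57% of its change in bond order, and C7-C6 stands at 52% of its change in bond order. Over the pair, the two forming and breaking bonds have made 55% of their change in bond order on average. On the position of the saddle point, the blind forecast that the transition state would be central holds: the transition state is central.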